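`Cn1cc(-c2cc(ccc2F)-c2cn[n:9]c3n(cnc23)CC)cn1.[Cl:3][CH2:5]C(NC)=O`

The bonds at stake are N9-C5 and C5-Cl3, in the reaction `Cn1cc(-c2cc(ccc2F)-c2cn[n:9]c3n(cnc23)CC)cn1.[Cl:3][CH2:5]C(NC)=O>>[CH2:5](C(NC)=O)[n+:9]1c2c(c(cn1)-c1cc(-c3cnn(c3)C)c(F)cc1)ncn2CC.[Cl-:3]`. N9-C5 forms and C5-Cl3 breaks, in the same step. The drawing shows a displacement of halide from an alkyl halide by a pyridine-type nitrogen.

The drawn structures supply the context. The substrate has a six-membered ring with two adjacent nitrogens, fused to a five-membered ring that bears an ethyl group on nitrogen. N9 is the member of the adjacent pair bonded to a ring-fusion carbon, and that carbon also carries the ethyl-bearing nitrogen. The aryl substituent, which has a fluorine and a methylated pyrazole ring, stands on the ring carbon opposite N9. In the chloroacetamide, C5 is a methylene carbon between Cl3 and the carbonyl carbon of the methylamide group. In the product, N9 carries a positive formal charge and Cl3 stands as chloride.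

The questions open at this point concern geometry, charge and energy. For reference, the optimised structures have a C5-Cl3 distance of 1.79 Å at the reactant end of the path and N9-C5 at 1.46 Å at the path's product end. With the carbonyl group on C5 and the fused ring beside N9, how long are the two bonds at the transition state? The calculation finds lengths of 1.93 Å for N9-C5 and 2.37 Å for C5-Cl3 at the transition state.

How far has each bond changed in that one structure? Here GFN2-xTB yielded the Wiberg bond orders and the charges. The structure carries an N9-C5 bond order of 0.41 in the transition state beside a C5-Cl3 bond order of 0.45.

Between the two partners, where has charge gone? The substrate has given up charge at the saddle point, and the chloroacetamide has taken up charge at the saddle point.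

One question remains: how high is the barrier? For the energy, the scale is gas-phase electronic energy, from the complex of the two partners, if nothing else is said. OrbMol v2 (a neural network potential) gave energies and geometries. This step comes out with a 39.7 kcal/mol barrier. The barrier comes from a single starting conformer. The potential imitates ωB97M-V in def2-TZVPD.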